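`COc1ccc([C:9]2=[CH:4][C:7](=O)[C@@H:3]2F)cc1`

C7-C3 is the one bond that has to break, and no bond forms between atoms that are apart in the reactant; in the same step C7-C4 rises to a double bond, C9-C3 rises to a double bond, and C4-C9 drops to a single bond. The reactant, `COc1ccc(C2=CC(=O)[C@@H]2F)cc1`, is a four-membered carbocycle that carries a ketone and a ring double bond. With labels it reads `COc1ccc([C:9]2=[CH:4][C:7](=O)[C@@H:3]2F)cc1`, and going round the ring one meets C9, C4, C7 and C3, then C9 again. C9 carries a para-methoxyphenyl group. C4 carries one hydrogen and stands between C9 and the carbonyl carbon C7. C7 holds the ketone oxygen. C3, the stereogenic centre of the ring, carries a fluorine and a hydrogen, and it is bonded to both C7 and C9. The fluorine therefore sits on a reacting atom, and the aryl group sits on the ring atom next to it.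

The product, `COc1ccc(/C(C=C=O)=C\F)cc1`, is an open-chain isomer of the reactant, labelled `COc1ccc(/[C:9]([CH:4]=[C:7]=O)=[CH:3]\F)cc1`. The para-methoxyphenyl group stays on C9, which is now the branching carbon of the chain, bonded to the aryl ring, to C4 and to C3. The hydrogen stays on C4. The oxygen stays on C7, which is now the end carbon of a ketene unit and has C4 and the oxygen as its two neighbours. The fluorine and the hydrogen stay on C3, which is now the end carbon of an alkene and no longer a stereogenic centre. The stereochemical information sits in the alkene instead: as drawn, the fluorine on C3 and the aryl group on C9 stand on the same side of it. The methoxy group remains on the aryl ring, para to C9.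

30 reactions that we have computed ourselves make up a card of this reaction's class: each, as drawn, an electrocyclic ring opening of a cyclobutenone to a vinylketene, each with a path that joins its two ends; all of them are computed here along the path that forms the new stereogenic double bond in the (Z) form, and start from a 4-fluorocyclobutenone with a group at position 3. A barrier counts from the minimum at the reactant end of the path; all energies are electronic, at ωB97M-V/def2-TZVP//B3LYP-D3(BJ)/def2-SVP in the gas phase. Eight of ten barriers of the card lie between 24.6 kcal/mol and 38.5 kcal/mol; the median is 26.0 kcal/mol. How far such an estimate carries, the members show: left out in turn and given the median of the others, they are missed by 3.0 kcal/mol on the mean; for 77% of them the estimate lies within two kcal/mol. The card's estimate for this reaction, made without it, comes to 26.0 kcal/mol. Calculated, the barrier is 26.3 kcal/mol. That lies inside the span of the card's middle eight tenths. The estimate is 0.3 kcal/mol too low; this miss is smaller than the card's mean error, 3.0 kcal/mol. At the saddle point, C7-C3 measures 2.07 Å to 2.12 Å in eight of ten of the card's reactions, 2.10 Å by the card's estimate and 2.11 Å in the calculation. The saddle point is central, judged by how far the bond changes have come.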